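Start with what sits on the reacting carbons. In the ketene `C=C[CH:3]=[C:4]=O`, C3 carries a vinyl group and one hydrogen, and its neighbour C4 carries the oxygen. In the alkene `CCO[CH:2]=[CH2:1]`, C2 carries an ethoxy group and one hydrogen, and C1 is a bare methylene end. The right-hand side is one molecule, `C=C[C@@H:3]1[C:4](=O)[C@@H:2](OCC)[CH2:1]1`. The step drawn here, read from left to right, is a [2+2] cycloaddition of a ketene with an alkene to a cyclobutanone.

Every atom of the two starting materials is found in the product. It holds one four-membered ring, with a ketone as part of that ring. The new bonds are two: C3-C1 ties the vinyl-bearing carbon of the ketene to the methylene end of the alkene, and C4-C2 ties the oxygen-bearing carbon of the ketene to the ethoxy-bearing carbon of the alkene. C3-C4 drops to a single bond, and C2-C1 drops to a single bond. The ketone carbon C4 now stands between C3 and C2, which puts the vinyl group and the ethoxy group on the two ring carbons flanking the ketone. C1 is a ring methylene bonded to both C3 and C2, and carries no group beyond its two hydrogens. C3 and C2 are each drawn with a defined configuration.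

By reaction energy is meant the difference between the separate, relaxed molecules of the two sides; one set of geometries, optimised at B3LYP-D3(BJ)/def2-SVP, serves both levels; the energies are electronic, in the gas phase. This step's reaction energy reads -16.1 kcal/mol at M06-2X/def2-TZVP and -19.5 kcal/mol at ωB97M-V/def2-TZVP: a shift of -3.4 kcal/mol. In this class, with 85 steps counted, the shift has its median at -2.9 kcal/mol; -3.6 kcal/mol to -2.5 kcal/mol holds eight of ten; this step is among those counted and lies inside that span. For a further step in this class, the reaction energy at ωB97M-V/def2-TZVP is estimated as the one at M06-2X/def2-TZVP less 2.9 kcal/mol, give or take 0.7 kcal/mol, as far as that span reaches from the median; that margin is on the change of level alone. For this step the rule yields -16.1 kcal/mol less 2.9 kcal/mol, that is -19.0 kcal/mol, against -19.5 kcal/mol at ωB97M-V/def2-TZVP, 0.5 kcal/mol away, inside the margin.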